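The forecaster could see the drawn structures, the bonds that change, the level of theory and the medium; it could see no number of the calculation. The reactant `[H]/N=[C:2](/[NH:4]C(C)(N)O)[CH3:8]` carries a methyl group, C8, on the amidine carbon C2, and next to C2 stands N4 with its hydrogen H4. On the product side stand `CC(N)(O)[N:4]=[C:2]=N` and methane, `[CH4:8]`. Read off the drawings, C8-C2 breaks, N4-H4 breaks and C8-H4 forms, while N4-C2 rises to a double bond. The reacting atoms C2, C8, H4 and N4 close a ring of four atoms at the saddle point.

From this the forecaster reasoned that a hydrogen crossing so small a ring would find poor orbital overlap. It reasoned further that a strong carbon-carbon bond would have to be given up with little new bonding in return at the saddle point. The saturated carbon on N4, with its amino and hydroxy groups, was thought to be a spectator, and the imine nitrogen was expected to lend only slight support to the developing cumulene. The barrier should therefore be high, in the forecaster's view. For the geometry, the forecaster argued that C8-C2 should be stretched considerably, since C8 would have to reach H4 across the ring. The N4-H4 bond was expected to be elongated yet still partly intact. With the carbon-carbon cleavage under way and the hydrogen pictured about midway between its two partners, the forecaster judged that the transition state would be central.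

The calculation locates a saddle point with a single imaginary frequency of 1939i cm-1, and the path runs in one stage. The geometry comes first. In the reactant minimum the optimised structure has C8-C2 measuring 1.51 Å at the reactant end of the path, and the saddle point shows C8-C2 measuring 1.97 Å at the transition state. For this carbon-carbon distance, the forecast of 2.10 Å for C8-C2 came out 0.13 Å too long, which counts as a hit. The bond from nitrogen to hydrogen starts with N4-H4 measuring 1.01 Å at the reactant end of the path and reaches N4-H4 measuring 1.36 Å at the transition state. The forecast of 1.40 Å for N4-H4 came out 0.04 Å too long, which counts as a hit. On the other side of H4, the new bond to the methyl carbon appears as C8-H4 measuring 1.35 Å.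

How far the bonding itself has changed is a separate question from the distances. Throughout, bond orders are Wiberg bond orders in the IAO basis and charges are IAO charges, at B3LYP-D3(BJ)/def2-SVP. At the saddle point the analysis yields a bond order of 0.44 for C8-C2 at the transition state and a bond order of 0.34 for N4-H4, next to a bond order of 0.37 for C8-H4. The bond between N4 and C2 has a bond order of 1.50 for N4-C2. Over the set, on average the three forming and breaking bonds stand at 52% of their change in bond order, with a synchronicity of 0.87 at the transition state. As to where the saddle point lies along the path, the blind forecast that the transition state would be central holds: this is a central transition state.

There remains the height of the climb. By convention, energies are given in electronic energy at M06-2X/def2-TZVP//B3LYP-D3(BJ)/def2-SVP in the gas phase, unless something else is named, and a barrier is counted from the minimum at the reactant end of the path. The products lie at a reaction energy of 24.0 kcal/mol in electronic energy between the minima at the two ends of the path at M06-2X/def2-TZVP//B3LYP-D3(BJ)/def2-SVP in the gas phase. The loss of methane through the ring of four atoms faces a 99.5 kcal/mol barrier in electronic energy above the minimum at the reactant end of the path at M06-2X/def2-TZVP//B3LYP-D3(BJ)/def2-SVP in the gas phase. On this energy, the blind forecast of 75.0 kcal/mol for the barrier in electronic energy above the minimum at the reactant end of the path at M06-2X/def2-TZVP//B3LYP-D3(BJ)/def2-SVP in the gas phase came out 24.5 kcal/mol too low.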